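The alkene `C[CH:2]=[CH2:4]` carries a methyl group on C2, beside one hydrogen, while C4 is a methylene end with two hydrogens. The peracid `FC(F)(F)[C:3](=[O:5])[O:6][OH:10]` carries a trifluoromethyl group on its carbonyl carbon C3, which is double-bonded to O5 and single-bonded to O6. O6 is joined to O10, and O10 bears the hydrogen H10, the one hydrogen on oxygen in the molecule. The two ends of the alkene thus differ as drawn: one is substituted, the other is not. As drawn, the step reads `C[CH:2]=[CH2:4].FC(F)(F)[C:3](=[O:5])[O:6][OH:10]>>C[C@@H:2]1[CH2:4][O:10]1.FC(F)(F)[C:3]([OH:5])=[O:6]`. As drawn, from left to right, this step is an epoxidation of an alkene by a peracid (the Prilezhaev reaction).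

Three bonds form and two break, and three more bonds change their drawn order. The oxygen O10 leaves the peracid: O10-O6 breaks, and C4-O10 and C2-O10 form, which joins both alkene carbons to this one atom. C4-C2 drops to a single bond. The hydrogen stays with the oxygen framework of the peracid: O10-H10 breaks and H10-O5 forms, with H10 now on the former carbonyl oxygen. At C3, C3-O5 drops to a single bond and O6-C3 rises to a double bond. No bond of the methyl group or of the trifluoromethyl group changes. What is new is a three-membered ring of C2, C4 and O10, with the methyl group on C2, now a stereocentre, and a carboxylic acid whose hydroxyl oxygen is O5 and whose carbonyl oxygen is O6.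

Counted from the separated molecules: electronic energies, gas phase, geometries from B3LYP-D3(BJ)/def2-SVP throughout. 7.3 kcal/mol at B3LYP-D3(BJ)/def2-SVP, 7.7 kcal/mol at B3LYP-D3(BJ)/def2-TZVP: this step's barrier moves by +0.4 kcal/mol between the two. Of its class 149 steps are computed alike: for them that move has a median of +1.9 kcal/mol, and eight of ten lie between +0.8 kcal/mol and +3.1 kcal/mol: this step lies under the lower end of that span. In eight of ten or more of these steps the class's median, added to the barrier at B3LYP-D3(BJ)/def2-SVP, gave the barrier at B3LYP-D3(BJ)/def2-TZVP to within 1.2 kcal/mol: on a next step of the class computed alike allow for that much. For this step the sum is 9.2 kcal/mol and the barrier at B3LYP-D3(BJ)/def2-TZVP 7.7 kcal/mol: 1.5 kcal/mol apart, outside the allowance.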